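Note to self: one step, read it forward. The forecaster could see the structures, the bonds that change, the level, the medium and what was asked. It could see no number from the calculation, so everything it said had to come from the drawing. The reaction as drawn is `N[CH2:4]/[N:3]=[N:2]\[CH3:6]>>N/[CH:4]=[N:3]/[N:2]=[CH2:6].[H][H]`.

Reading the labels first. C4 carries the amino group and H4 and is joined to N3. C6 is a methyl carbon, carries H6 and is joined to N2. The two carbons sit cis across the N3-N2 double bond. On the product side, H4-H6 forms, and C4-H4 and C6-H6 break. C4-N3 and C6-N2 each rise to a double bond, and N3-N2 drops to a single bond. The two hydrogens leave as one molecule, and the remaining chain keeps its amino group on C4.

Now the forecaster's line of thought, which I want to keep apart from the numbers. The forecaster reasoned that the cis arrangement would let the two hydrogens reach each other in a cyclic arrangement. The forecaster argued that two strong carbon-hydrogen bonds would have to stretch before the new bond between the hydrogens gains much strength, and that this should set the barrier. It reasoned that the weak nitrogen-nitrogen double bond should give up its pi character readily. It thought the amino group on C4 would donate electron density into the developing carbon-nitrogen double bond at that end. The forecaster expected the barrier to sit somewhat beneath that of a plain hydrocarbon analogue. It expected the barrier to stay above those of ordinary polar steps.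

For the two breaking bonds, the forecaster expected C6-H6 to be a little longer than C4-H4 at the saddle point. It thought the amino group would make C4 the better hydride-like donor, and that the methyl hydrogen on C6 would be the less activated one. The forecaster reasoned that bond breaking and bond making would be roughly balanced at the saddle point, and that the saddle point would therefore sit centrally.

Now the calculation, height of the climb to begin with. Barriers are counted from the minimum at the reactant end of the path; unless something else is named they are given in electronic energy, in the gas phase, at ωB97M-V/def2-TZVP//B3LYP-D3(BJ)/def2-SVP. The step costs a barrier in electronic energy above the minimum at the reactant end of the path at ωB97M-V/def2-TZVP//B3LYP-D3(BJ)/def2-SVP in the gas phase that comes to 55.3 kcal/mol. The blind forecast of 52.0 kcal/mol for the barrier in electronic energy above the minimum at the reactant end of the path at ωB97M-V/def2-TZVP//B3LYP-D3(BJ)/def2-SVP in the gas phase lies 3.3 kcal/mol under the calculated value. Across the whole step the calculation has a reaction energy of 9.3 kcal/mol in electronic energy between the minima at the two ends of the path at ωB97M-V/def2-TZVP//B3LYP-D3(BJ)/def2-SVP in the gas phase.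

Next, the saddle point itself, which carries a single imaginary frequency of 1205i cm-1. The two bonds that must break start with C4-H4 at 1.11 Å at the reactant end of the path and C6-H6 at 1.10 Å. On the amino side the optimised structure has C4-H4 at 1.59 Å at the transition state. The forecast of 1.45 Å for C4-H4 is 0.14 Å shorter than the calculated value. Over on the methyl side it has C6-H6 at 1.50 Å. The forecast of 1.50 Å for C6-H6 is exactly the calculated value and counts as a hit. The guess that C6-H6 would be a little longer than C4-H4 does not hold: C4-H4 is the longer at the saddle point. For the bond between the hydrogens the computed path has H4-H6 at 0.95 Å and H4-H6 at 0.76 Å at the product end of the path.

Then the electronic side of the same structure. By bond order is meant the Wiberg bond order in the IAO basis, by charge the IAO charge, at B3LYP-D3(BJ)/def2-SVP. The three bonds that form and break show a bond order of 0.50 for H4-H6 at the transition state, a bond order of 0.34 for C4-H4 and a bond order of 0.40 for C6-H6. The chain of heavy atoms shows a bond order of 1.35 for C4-N3, a bond order of 1.47 for N3-N2 and a bond order of 1.44 for C6-N2. The hydrogen coming from the amino side has 0.13 e on H4 at the reactant end of the path and 0.01 e on H4 at the transition state. The one coming from the methyl side has 0.13 e on H6 at the reactant end of the path and 0.06 e on H6 at the transition state.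

Last question: where on the path does the saddle point sit? Bond by bond, C4-H4 has made 63% of its change in bond order, and C6-H6 has made 58% of its change in bond order. H4-H6 has made 51% of its change in bond order. On average the three forming and breaking bonds stand at 57% of their change in bond order, with a synchronicity of 0.94 at the transition state. Along the path the bonds change in one stage. The blind forecast that the transition state would be central holds: this is a central transition state.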